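`F[C:1]([CH:8]=[CH2:6])=[CH2:7].COC(=O)[C:5](SC)=[CH2:9]`

Ring to keep in view: six reacting atoms, C6, C8, C1, C7, C9 and C5, in `F[C:1]([CH:8]=[CH2:6])=[CH2:7].COC(=O)[C:5](SC)=[CH2:9]>>COC(=O)[C@:5]1(SC)[CH2:6][CH:8]=[C:1](F)[CH2:7][CH2:9]1`. Four of them belong to the diene, an open chain running C7, C1, C8, C6, with its double bonds between C7 and C1 and between C8 and C6. Fluorine sits on C1, one of the two inner carbons. C8, the other inner carbon, carries one hydrogen, and C6 and C7 are the methylene ends. The remaining two atoms are the alkene carbons of the dienophile. C9 is a bare methylene end, while C5 carries a methoxycarbonyl group and a methylthio group, the latter attached through its sulfur. Shape of this path: endo, with methoxycarbonyl as the reference group, and s-cis at that carbonyl. Now the changes. C6-C5 forms between one diene end and the substituted alkene carbon, and C7-C9 forms between the other diene end and the alkene's methylene end. C5-C9, C6-C8 and C1-C7 each drop to a single bond, and C8-C1 rises to a double bond. New in the product is a six-membered carbon ring, in which C5 is a stereocentre bonded to both C6 and C9.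

A card (the numbers of one class's reactions, counted together) of this reaction's class rests on 42 reactions that we have computed ourselves; each is, as drawn, a Diels-Alder reaction; they all pair a 2-substituted open-chain diene with a 1,1-disubstituted alkene; where a reaction has more than one path, the card counts the one that puts the dienophile's carbonyl, cyano or nitro group endo (under the diene, towards its two inner carbons) and places the carbon that bears it 1,4 to the diene's substituted carbon on the new ring. All energies here are electronic, at ωB97M-V/def2-TZVP//B3LYP-D3(BJ)/def2-SVP in the gas phase, and a barrier is measured from the separated molecules. From 12.9 kcal/mol to 18.7 kcal/mol run the middle eight tenths of the card's barriers; the median of all is 16.1 kcal/mol. With each member left out in turn, the median of the others misses its barrier by 1.8 kcal/mol on the mean and comes within two kcal/mol for 60% of them. The card's estimate for this reaction, made without it, comes to 16.1 kcal/mol. The barrier that the calculation finds for this reaction is 21.3 kcal/mol. This barrier lies over the upper end of the span in which eight of ten of the card's barriers lie. 5.2 kcal/mol too low: so the estimate came out, a miss larger than the card's mean error of 1.8 kcal/mol. At the saddle point, C6-C5 spans 2.52 Å to 2.87 Å over the card's middle eight tenths, is estimated at 2.69 Å and calculated at 2.80 Å; C7-C9 spans 1.97 Å to 2.08 Å over the card's middle eight tenths, is estimated at 2.02 Å and calculated at 1.95 Å. Which of the two forming bonds is the longer, the estimate has right: C6-C5.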